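`CO[B:8](OC)[CH2:3]/[CH:5]=[CH:9]/Cl.FC(F)[CH:4]=[O:7]`

The ring of atoms in which the bonds change has six members, B8, C3, C5, C9, C4 and O7, and two molecules supply them in the reaction `CO[B:8](OC)[CH2:3]/[CH:5]=[CH:9]/Cl.FC(F)[CH:4]=[O:7]>>CO[B:8](OC)[O:7][C@@H:4](C(F)F)[C@@H:9](Cl)[CH:5]=[CH2:3]`. The step drawn here, read from left to right, is an allylboration of an aldehyde. The boron-containing reactant is a dimethyl boronic ester: B8 carries two methoxy groups and is bonded to C3, the methylene end of a three-carbon chain. Its double bond lies between C5 and C9, and a chlorine atom sits on C9, trans to C3 across that double bond as drawn. The other reactant is difluoroacetaldehyde, with its carbonyl group between C4 and O7 and a difluoromethyl group on C4. The product side holds one molecule, a borate ester. Two bonds are new there: C9-C4, which joins the chlorine-bearing carbon of the chain to the carbonyl carbon, and B8-O7, which joins boron to the carbonyl oxygen. C3-B8 breaks, and B8 ends up bonded to three oxygen atoms. C9-C5 drops to a single bond, C5-C3 rises to a double bond, and O7-C4 drops to a single bond. The chain now ends in a vinyl group on C9. C4 and C9 are both stereocentres in the product, each with a defined configuration as drawn. Everything here is at B3LYP-D3(BJ)/def2-SVP in the gas phase, the geometries and harmonic frequencies too; throughout this class two molecules become one; the two reaction energies told here are taken between the separate, relaxed molecules of the two sides, as the product side's energy less the reactant side's; each species counts as an ideal gas at 1 atm, 298.15 K. The correction of this step is +16.5 kcal/mol: its reaction energy is -53.5 kcal/mol in electronic energy and -37.0 kcal/mol in free energy. The entropy term alone comes to +13.3 kcal/mol: the product is one molecule where two moved and turned freely, and that motion is now vibration; beside the entropy term stands +3.2 kcal/mol of zero-point energy and thermal enthalpy. For the 22,021 computed steps of whatever class in which two molecules become one, the largest with 28 non-hydrogen atoms, the correction has a median of +18.1 kcal/mol, and four in five lie between +16.1 kcal/mol and +19.7 kcal/mol; so a step of no known class is estimated by its electronic reaction energy plus 18.1 kcal/mol, with 2.0 kcal/mol as the margin. That count is mostly of cycloadditions, though, and a whole class of any kind can lie outside its margin, often at about 15 kcal/mol. For the 98 steps counted in this class alone the correction has a median of +16.9 kcal/mol and spans +15.9 kcal/mol to +18.5 kcal/mol in four cases of five; this step's own correction lies inside that range. Knowing the class sharpens the estimate: add 16.9 kcal/mol to the electronic reaction energy of a further step to reach the one in free energy, margin 1.6 kcal/mol, that range's farthest reach from its median; what the margin covers is the correction's spread, not the error of a reaction energy. On this step, by the count of molecules alone, -53.5 kcal/mol plus 18.1 kcal/mol gives -35.4 kcal/mol, 1.6 kcal/mol from the computed -37.0 kcal/mol: inside the count's margin of 2.0 kcal/mol. With the class known, -53.5 kcal/mol plus 16.9 kcal/mol comes to -36.6 kcal/mol, which leaves 0.4 kcal/mol to the computed -37.0 kcal/mol, inside the class's margin of 1.6 kcal/mol; the nearer estimate is the class's.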